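Take the fluoro member as drawn, `F[C:8]([CH:6]=[CH2:9])=[CH2:4].Fc1c(F)c(F)c(C[CH:5]=[O:2])c(F)c1F>>Fc1c(F)c(F)c(C[C@H:5]2[CH2:9][CH:6]=[C:8](F)[CH2:4][O:2]2)c(F)c1F`, and find the bonds that have to be made: C9-C5 forms and C4-O2 forms. What else has to change in the drawing? C5-O2 drops to a single bond, C9-C6 drops to a single bond, C8-C4 drops to a single bond, and C6-C8 rises to a double bond. Walk round the product, `F[C:8]1=[CH:6][CH2:9][C@H:5](Cc2c(F)c(F)c(F)c(F)c2F)[O:2][CH2:4]1`, and you pass O2, C5, C9, C6, C8 and C4, a ring of six atoms. At the transition state of each member, the reacting atoms also form a ring of six atoms.

What changes from one member to the next? One group, the one on C8. The other molecule, `[O:2]=[CH:5]Cc1c(F)c(F)c(F)c(F)c1F`, is the same in all four, and it brings C5 and O2. You have four dienes to compare: `C=CC(=C)F` for the fluoro member, `C=CC(=C)C` for the methyl member, `C=CC(=C)C=O` for the formyl member and `C=CC(=C)C(F)(F)F` for the trifluoromethyl member. Check the labels on one of them, `FC(F)(F)[C:8]([CH:6]=[CH2:9])=[CH2:4]`. Where does the group stand relative to the reacting atoms? C8 is bonded directly to C4, the atom that takes up O2, and it reaches C9 through C6. In the product the group is still on C8, now at one end of the ring's double bond, as you can see in `O=CC1=CC[C@@H](Cc2c(F)c(F)c(F)c(F)c2F)OC1`.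

How would you sort the four? Look at the atom that touches C8. In the fluoro member that atom is a fluorine; in the methyl, formyl and trifluoromethyl members it is a carbon. Among those three, the carbon bears three hydrogens in the methyl group, one hydrogen and a double-bonded oxygen in the formyl group, and three fluorines in the trifluoromethyl group.

Here is what stays open. How high is each climb, and which other quantity goes along with it? Before you read any energy, unless the sentence names something else, read every energy as electronic energy at ωB97M-V/def2-TZVP on geometries from B3LYP-D3(BJ)/def2-SVP in the gas phase and every barrier as measured from the separated molecules. Computed, the four members stand in rising order of the barrier in electronic energy above the separated molecules at ωB97M-V/def2-TZVP//B3LYP-D3(BJ)/def2-SVP in the gas phase: the formyl member, 23.5 kcal/mol; the trifluoromethyl member, 25.2 kcal/mol; the methyl member, 27.8 kcal/mol; the fluoro member, 30.3 kcal/mol.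

Now take one other quantity at a time, beginning with the energy between the two sides of the equation. The four members stand in rising order of the reaction energy in electronic energy between the separate, relaxed molecules of the two sides at ωB97M-V/def2-TZVP//B3LYP-D3(BJ)/def2-SVP in the gas phase: the formyl member, -32.7 kcal/mol; the trifluoromethyl member, -31.3 kcal/mol; the methyl member, -29.8 kcal/mol; the fluoro member, -27.0 kcal/mol. Does the reaction energy go along with the barrier here? Among the four members, the reaction energy between the separate, relaxed molecules of the two sides rises with the barrier in electronic energy above the separated molecules at ωB97M-V/def2-TZVP//B3LYP-D3(BJ)/def2-SVP in the gas phase.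

Next come the two distances at the saddle point. The optimised structures have C9-C5 at 2.08 Å and C4-O2 at 2.03 Å at the transition state of the fluoro member and C9-C5 at 2.08 Å and C4-O2 at 2.06 Å at the transition state of the methyl member. Beside these stand C9-C5 at 2.17 Å and C4-O2 at 1.96 Å at the transition state of the formyl member and C9-C5 at 2.11 Å and C4-O2 at 1.99 Å at the transition state of the trifluoromethyl member. And the C4-O2 distance at the transition state, does it go along with the barrier? Among the four members, in every pair that differs in both, the lower barrier in electronic energy above the separated molecules at ωB97M-V/def2-TZVP//B3LYP-D3(BJ)/def2-SVP in the gas phase goes with the shorter C4-O2 distance at the transition state; in two further pairs the barrier differs though that distance does not.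

The next thing to read is bond order. For this part of the story, bond orders are Wiberg bond orders in the IAO basis, at B3LYP-D3(BJ)/def2-SVP. How far have the new bonds come in each member? On average the two forming bonds stand at 41% of their change in bond order at the transition state of the fluoro member, and on average the two forming bonds stand at 39% of their change in bond order at the transition state of the methyl member. For the remaining two, on average the two forming bonds stand at 40% of their change in bond order at the transition state of the formyl member, and on average the two forming bonds stand at 40% of their change in bond order at the transition state of the trifluoromethyl member.

Where on the path does that put each saddle point? The transition state of the fluoro member is central, and the transition state of the trifluoromethyl member is central. Of the remaining two, the transition state of the methyl member is early, and the transition state of the formyl member is early.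

How evenly do the two new bonds change? You read a synchronicity of 0.89 at the transition state of the fluoro member and a synchronicity of 0.87 at the transition state of the methyl member. Beside them stand a synchronicity of 0.94 at the transition state of the trifluoromethyl member and a synchronicity of 0.99 at the transition state of the formyl member. Look again at the formyl group on C8 and ask what its member does with the two new bonds: at the transition state of the formyl member, C4-O2 and C9-C5 are about equally far along.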